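`CC(C)(C)[C:7]1=[CH:1][CH2:9][CH:8]=[CH:5][CH2:3]1`

Student: Which bonds change in this step, and between which atoms?

Tutor: A tert-butyl group sits on C7, the ring carbon next to C3, and C3 is one of the two reacting carbons; the step as drawn is `CC(C)(C)[C:7]1=[CH:1][CH2:9][CH:8]=[CH:5][CH2:3]1>>CC(C)(C)[c:7]1[cH:1][cH:9][cH:8][cH:5][cH:3]1.[H][H]`. The step drawn here, read from left to right, is a loss of dihydrogen from a cyclohexa-1,4-diene to an arene. The reactant side holds one molecule, a ring of six carbons with double bonds drawn at C1-C7 and C5-C8. C3 and C9 are the methylene carbons of that ring, and they stand opposite each other, three ring bonds apart on either path. C3 has C7 and C5 as neighbours, and C9 has C1 and C8. The product side holds two molecules: tert-butylbenzene, whose ring is built from those six carbons, and dihydrogen. Two bonds are gone, C9-H9 and C3-H3. One bond is new, H9-H3, the bond of dihydrogen. On the product side, C3 and C9 are arene carbons, each bearing one hydrogen. The double bonds drawn at C1-C7 and C5-C8 give way to the bonds of the arene ring, which also take in C9-C1, C9-C8, C7-C3 and C3-C5.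

A reaction energy is the difference between the separate, relaxed molecules of the two sides; one set of geometries, optimised at B3LYP-D3(BJ)/def2-SVP, serves both levels; all energies are electronic energies in the gas phase. This step's reaction energy reads -1.9 kcal/mol at B3LYP-D3(BJ)/def2-SVP and 0.8 kcal/mol at ωB97M-V/def2-TZVP: the reaction energy shifts by +2.7 kcal/mol; the reaction energy's sign turns between the two levels. Over 117 counted steps of this class, the median shift is +2.7 kcal/mol and eight of ten fall between +2.3 kcal/mol and +3.5 kcal/mol; this step is among those counted and lies inside that span. As to a further step of the class, add 2.7 kcal/mol to the value at B3LYP-D3(BJ)/def2-SVP, and the result estimates its reaction energy at ωB97M-V/def2-TZVP, give or take 0.8 kcal/mol, as far as that span reaches from the median; the margin is on the shift between the two levels alone, not on how accurate either level is. Worked on this step, -1.9 kcal/mol plus 2.7 kcal/mol makes 0.8 kcal/mol: the value at ωB97M-V/def2-TZVP, to the tenth.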